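Notes to self on one step, written so I can reread it cold: `COC(=O)[C:2]1=[CH:5][C@H:6]2C[C@@H](c3cccs3)[C@@H:8]1[O:4][C:7]2=O>>COC(=O)[C:2]1=[CH:8][C@H](c2cccs2)C[CH:6]=[CH:5]1.O=[C:7]=[O:4]`. On seeing these structures the forecaster thought that the driving force should be the release of carbon dioxide and the formation of a conjugated diene. As drawn, from left to right, this step is a retro-Diels-Alder loss of carbon dioxide from the bicyclic adduct of a 2-pyrone and an alkene.

What can be read off the drawing alone? The carbon ring has six members. C2 carries the ester group and is double-bonded to C5. A methylene carbon and the carbon bearing the thiophene ring complete the ring between C6 and C8. C6 and C8 are also the two ends of the bridge: C6 is bonded to C7, C7 to O4, and O4 to C8. C7 also carries the carbonyl oxygen. On going to the product, C6-C7 breaks and C8-O4 breaks, so the bridge leaves as carbon dioxide. C5-C2 drops to a single bond. C6-C5 rises to a double bond. C2-C8 rises to a double bond as well, so the ring ends up as a cyclohexadiene with the ester group on C2. O4-C7 rises to a double bond in the departing molecule.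

How high should the barrier be? The forecaster reasoned that the bicyclic framework would have to distort before any gain could be felt. It argued that two sigma bonds would have to stretch before the pi conjugation and the stability of carbon dioxide would pay anything back. From these two costs the forecaster guessed one figure for the barrier in electronic energy.

Where should the transition state lie along the path? The forecaster judged that the step would release only a modest amount of energy, so the transition state should be central.

How should the two bridge bonds look there? The forecaster expected both to be stretched, but by unequal amounts. It reasoned that C6-C7 was the longer bond to begin with, so that C6-C7 should show the larger distance at the transition state.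

Now the calculation, geometry to begin with, then bond orders, then energies. The optimised saddle point has a single imaginary frequency of 523i cm-1. Of the stretching of the two breaking bonds in the imaginary mode, C6-C7 makes up 69%.

The two bridge bonds come one at a time. Start with the carbon-carbon bond. The path takes it from C6-C7 at 1.53 Å at the reactant end of the path to C6-C7 at 1.83 Å at the transition state. The forecast of 2.25 Å for C6-C7 came out 0.42 Å too long.

Then the carbon-oxygen bond, which the path takes from C8-O4 at 1.45 Å at the reactant end of the path to C8-O4 at 2.16 Å at the transition state. The forecast of 2.10 Å for C8-O4 came out 0.06 Å too short, which counts as a hit. The guess that C6-C7 would show the larger distance at the transition state did not hold.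

Distances alone leave open how far each bond has changed, so bond orders come next. Bond orders are Wiberg bond orders in the IAO basis and charges are IAO charges, at B3LYP-D3(BJ)/def2-SVP. The two bridge bonds show a C6-C7 bond order of 0.55 at the transition state and a C8-O4 bond order of 0.27. C6-C7 has made 41% of its change in bond order, and C8-O4 has made 70% of its change in bond order. On average the two breaking bonds stand at 56% of their change in bond order. The blind forecast that the transition state would be central holds: this is a central transition state. At the transition state, C6-C7 is less advanced than C8-O4, with a synchronicity of 0.74 at the transition state. Along the path the bonds change in one stage.

The remaining bonds are worth writing down for later rereading. Around the ring the structure has a C6-C5 bond order of 1.31 at the transition state, a C2-C8 bond order of 1.38 and a C5-C2 bond order of 1.37. The departing molecule has an O4-C7 bond order of 1.52. Charges are best kept as pairs, reactant beside saddle point. The oxygen of the bridge goes from a charge of -0.34 e on O4 at the reactant end of the path to a charge of -0.43 e on O4 at the transition state. Its carbon partner goes from a charge of 0.51 e on C7 at the reactant end of the path to a charge of 0.53 e on C7 at the transition state.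

Energies come at the end of these notes. The level is ωB97M-V/def2-TZVP//B3LYP-D3(BJ)/def2-SVP in the gas phase and the energies are given in electronic energy, unless something else is named; a barrier is counted from the minimum at the reactant end of the path. On balance the step shows a reaction energy in electronic energy between the minima at the two ends of the path at ωB97M-V/def2-TZVP//B3LYP-D3(BJ)/def2-SVP in the gas phase that comes to -3.6 kcal/mol. The climb to the saddle point is a 39.4 kcal/mol barrier in electronic energy above the minimum at the reactant end of the path at ωB97M-V/def2-TZVP//B3LYP-D3(BJ)/def2-SVP in the gas phase. The blind forecast of 30.0 kcal/mol for the barrier in electronic energy above the minimum at the reactant end of the path at ωB97M-V/def2-TZVP//B3LYP-D3(BJ)/def2-SVP in the gas phase came out 9.4 kcal/mol too low.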